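Which bonds change in this step, and how high is its barrier?

Let us start from the step as drawn: `C[Si:9](C)(C)[CH2:5][C:1](c1ccc(C#N)cc1)=[O:6]>>C[Si:9](C)(C)[O:6][C:1](c1ccc(C#N)cc1)=[CH2:5]`. Look at the groups around the reacting atoms. C1 is a carbonyl carbon with three partners: O6 through a double bond, a benzene ring, and the methylene carbon C5. That benzene ring carries a cyano group at the position opposite C1. C5 bears two hydrogens, and its remaining bond goes to Si9. Si9 bears three methyl groups besides C5, a trimethylsilyl group in all. O6 is bonded to C1 alone, and the chain Si9, C5, C1, O6 places silicon and oxygen at its two ends, with C5 and C1 between them.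

The step drawn here, read from left to right, is a 1,3-shift of a silyl group from carbon to oxygen.

One molecule enters and one leaves, each neutral, with no formal charge on any atom as drawn. Reactant and product are isomers. The three methyl groups stay on Si9, the two hydrogens stay on C5, and the cyanophenyl group stays on C1. The changes all lie along the chain of four labelled atoms. Si9-C5 breaks, and Si9-O6 forms. C5-C1 rises to a double bond, and C1-O6 drops to a single bond. New in the product are the silicon-oxygen bond and the carbon-carbon double bond: O6 now bears the trimethylsilyl group and links it to C1, and C5 is a methylene end.

Electronic energies in the gas phase, barriers from the reactant at its lowest located minimum; both levels on geometries from B3LYP-D3(BJ)/def2-SVP.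

The barrier of this step: 32.8 kcal/mol at B3LYP/def2-SVP; 34.0 kcal/mol at B3LYP-D3(BJ)/def2-SVP; the move, +1.2 kcal/mol.

That move has a median of +1.0 kcal/mol in its class (83 steps computed alike) and runs from +0.1 kcal/mol to +1.7 kcal/mol in eight of ten: this step lies inside that span.

The barrier at B3LYP/def2-SVP with the class's median added came within 0.9 kcal/mol of the barrier at B3LYP-D3(BJ)/def2-SVP in eight of ten or more of these steps: allow for as much on a next step of the class.

On this step itself 32.8 kcal/mol with the median added gives 33.8 kcal/mol, 0.2 kcal/mol from the 34.0 kcal/mol at B3LYP-D3(BJ)/def2-SVP: within that allowance; without the median added the miss is 1.2 kcal/mol; this step is itself among the 83 steps counted.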